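`Cl[C:3]1=[CH:4][CH:8]=[CH:1]C1.C[CH:7]=[O:6]>>C[C@H:7]1[C@H:1]2C[C@:3](Cl)([CH:4]=[CH:8]2)[O:6]1`

`C[C:3]1=[CH:4][CH:8]=[CH:1]C1.C[CH:7]=[O:6]>>C[C@@:3]12C[C@@H:1]([CH:8]=[CH:4]1)[C@H:7](C)[O:6]2`

Each of the two reactions drawn here, read from left to right, is a hetero-Diels-Alder reaction of a diene with a heterodienophile.

The single change: the chloro member has a chlorine on C3 where the methyl member has a methyl group. The rest of the two drawings is identical. Each diene is a cyclopentadiene, a five-membered carbon ring with double bonds between C3 and C4 and between C8 and C1, and a methylene linking C1 to C3. The partner in both is acetaldehyde, with C7 as its carbonyl carbon, bearing a methyl group, and O6 as its oxygen. In both members two bonds form, C1-C7 and C3-O6. C7-O6 drops to a single bond, C4-C3 and C1-C8 drop to single bonds, and C8-C4 rises to a double bond. As drawn, no bond breaks. The varied group sits directly on a reacting atom: C3 takes the new bond to O6 and keeps its chlorine or methyl. Each product is a bridged bicycle with C1 and C3 as bridgeheads, linked by the methylene, by the C4 and C8 alkene, and by the C7 and O6 pair.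

The geometries come from B3LYP-D3(BJ)/def2-SVP for both levels; no lower barrier is named where the two lie within 1.0 kcal/mol; the two barriers have the same kind of zero: the separated molecules; the numbers compared are electronic energies in the gas phase.

At M06-2X/def2-TZVP, the chloro member has a barrier of 23.1 kcal/mol and the methyl member one of 20.4 kcal/mol; between the two lies a gap of 2.7 kcal/mol, the methyl member being the lower.

At ωB97M-V/def2-TZVP the barrier is 22.2 kcal/mol for the chloro member and 19.5 kcal/mol for the methyl member; the gap is 2.7 kcal/mol, and the lower barrier is the methyl member's.

The chloro member's barrier moves by -0.9 kcal/mol from M06-2X/def2-TZVP to ωB97M-V/def2-TZVP, the methyl member's by -0.9 kcal/mol; the gap, the methyl member's barrier less the chloro member's, stays at -2.7 kcal/mol: unchanged to the tenth.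

Among 527 counted pairs that 530 reactions of the class form, a gap moves by 0.2 kcal/mol in the median where a barrier moves by 0.5 kcal/mol (sizes alone), and by 0.4 kcal/mol or less in eight pairs of ten; 379 of the pairs have a gap that is called at M06-2X/def2-TZVP: at ωB97M-V/def2-TZVP the order is kept in 361 of these, turned round in none and too close to call in 18; this pair is one of those counted.

As for a further pair of this class, the gap at M06-2X/def2-TZVP carries over to ωB97M-V/def2-TZVP as it is, within 0.4 kcal/mol in eight cases of ten; against a gap's 0.2 kcal/mol, a barrier's own median move is 0.5 kcal/mol: twice as much or more; the 0.4 kcal/mol comes from the spread of the gaps' moves and says nothing of the error of either level.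

Here the gap moves by 0.0 kcal/mol, which is within the allowance of 0.4 kcal/mol; the methyl member has the lower barrier at M06-2X/def2-TZVP and at ωB97M-V/def2-TZVP alike: the order holds.

How often such an estimate holds was counted on some computed cases of the class; for further cases it may hold less often.

The members are compared by their exo transition states, and the endo ones are left out.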